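A: The structures come first: `COc1ccccc1[C:9](=[O:2])[CH2:7][B:4](C)C>>COc1ccccc1[C:9]([O:2][B:4](C)C)=[CH2:7]`. The forecaster thought at once of the empty orbital on B4.

B: What can be read off the drawing itself?

A: As drawn, from left to right, this step is a 1,3-shift of boron from carbon to oxygen in an alpha-boryl ketone. On the left, B4 carries two methyl groups and stands on C7. C7 is a methylene carbon joined to the carbonyl carbon C9, and C9 also bears a benzene ring with a methoxy group in the ortho position. On the right, B4 stands on O2, and C7 is a methylene end doubly bonded to C9. So B4-O2 forms and B4-C7 breaks, while C7-C9 rises to a double bond and C9-O2 drops to a single bond.

B: How did the forecaster picture that motion?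

A: The forecaster pictured B4, C7, C9 and O2 in one ring. Oxygen would give a lone pair to the empty orbital on boron. The old bond to C7 should push its electrons into the new pi bond in the same motion.

B: What did that suggest for the height of the climb?

A: The forecaster argued that no heteroatom on boron would quench the empty orbital. Boron should then be strongly Lewis acidic. The carbonyl oxygen might begin to coordinate to it even in the reactant well. The forecaster concluded that such a compact ring would keep the barrier in check.

B: And the place of the transition state along the path?

A: The forecaster judged the step to be exergonic. It argued that the new boron-oxygen bond would be much stronger than the boron-carbon bond it would replace. The forecaster concluded that the transition state should sit midway along the path.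

B: What about the two bonds at that point?

A: The forecaster expected B4-C7 to be clearly stretched. It expected B4-O2 to stay noticeably longer than its final value.

B: Then to the calculation. What kind of point has it found?

A: The optimised structure is a saddle point with a single imaginary frequency of 387i cm-1. B4-C7 makes up 86% of the stretching of the two forming and breaking bonds in the imaginary mode, and B4-O2 makes up 14% of the stretching of the two forming and breaking bonds in the imaginary mode.

B: Start with the bond that boron gives up.

A: The optimised structures have B4-C7 measuring 1.60 Å at the reactant end of the path and B4-C7 measuring 1.91 Å at the transition state. The forecast of 1.95 Å for B4-C7 was 0.04 Å too long, which counts as a hit.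

B: And the bond to oxygen?

A: The computed path has B4-O2 measuring 1.37 Å at the product end of the path and B4-O2 measuring 1.55 Å at the transition state. The forecast of 1.75 Å for B4-O2 was 0.20 Å too long.

B: How high is the climb?

A: Energies are given in free energy (low modes after Grimme, 1 atm) at M06-2X/def2-TZVP//B3LYP-D3(BJ)/def2-SVP in the gas phase, unless something else is named, and a barrier is counted from the minimum at the reactant end of the path. On the geometries optimised at B3LYP-D3(BJ)/def2-SVP, the saddle point's and those of the minima on both sides, the barrier in free energy (low modes after Grimme, 1 atm) above the minimum at the reactant end of the path in the gas phase comes to 8.6 kcal/mol at B3LYP-D3(BJ)/def2-SVP, 8.6 kcal/mol at B3LYP/6-31G(d), 6.1 kcal/mol at PBE0-D3(BJ)/def2-SVP, 6.0 kcal/mol at PBE0-D3(BJ)/def2-TZVP and 6.2 kcal/mol at M06-2X/def2-TZVP. The blind forecast of 14.0 kcal/mol for the barrier in free energy (low modes after Grimme, 1 atm) above the minimum at the reactant end of the path at M06-2X/def2-TZVP//B3LYP-D3(BJ)/def2-SVP in the gas phase was 7.8 kcal/mol too high.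

B: And the energy between the two ends?

A: The step comes with a reaction energy in free energy (low modes after Grimme, 1 atm) between the minima at the two ends of the path at M06-2X/def2-TZVP//B3LYP-D3(BJ)/def2-SVP in the gas phase that comes to -19.6 kcal/mol.

B: What does a continuum medium do to the barrier?

A: Going from the gas phase to the SMD (solvation model based on density) continuum model of acetonitrile at B3LYP-D3(BJ)/def2-SVP, in electronic energy, raises the barrier, counted from the reactant at its lowest located minimum, by 1.4 kcal/mol.

B: And toluene?

A: Going from the gas phase to the SMD (solvation model based on density) continuum model of toluene at B3LYP-D3(BJ)/def2-SVP, in electronic energy, moves the barrier, counted from the reactant at its lowest located minimum, by 0.9 kcal/mol, which counts as about the same.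

B: Back to the saddle point. What do the bonds look like there?

A: The bond orders are of Wiberg's kind, in the IAO basis and the charges are IAO charges, at B3LYP-D3(BJ)/def2-SVP. At the boron centre the calculation has a B4-O2 bond order of 0.74 at the transition state and a B4-C7 bond order of 0.53. Around C9 the same structure has a C7-C9 bond order of 1.33 and a C9-O2 bond order of 1.27.

B: And the charges on those atoms?

A: The calculation assigns a charge of 0.36 e on B4 at the reactant end of the path and a charge of 0.33 e on B4 at the transition state. Next come a charge of -0.42 e on C7 at the reactant end of the path and a charge of -0.42 e on C7 at the transition state. The oxygen end has a charge of -0.42 e on O2 at the reactant end of the path and a charge of -0.38 e on O2 at the transition state.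

B: How far along the path does that place the transition state?

A: B4-O2 stands at 59% of its change in bond order, and B4-C7 stands at 45% of its change in bond order. The two forming and breaking bonds have made 52% of their change in bond order on average. The blind forecast that the transition state would be central holds: the transition state is central.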